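`COc1ccccc1[C:3]1=[C:7](C(F)(F)F)[CH2:6][C:2](=[O:8])[CH2:5]1`

Look at C6-C2 and C5-C2 in `COc1ccccc1[C:3]1=[C:7](C(F)(F)F)[CH2:6][C:2](=[O:8])[CH2:5]1>>COc1ccccc1[C:3]([C:7](C(F)(F)F)=[CH2:6])=[CH2:5].[C-:2]#[O+:8]`: these two bonds have to break, and no bond between atoms that were apart has to form.

The step drawn here, read from left to right, is a cheletropic loss of carbon monoxide from a cyclic ketone to a diene.

What are you looking at on the left? The reactant, `COc1ccccc1[C:3]1=[C:7](C(F)(F)F)[CH2:6][C:2](=[O:8])[CH2:5]1`, is a ketone built on a five-membered ring. C2 carries the oxygen O8, C5 and C6 are the methylene carbons on either side of C2, and C3 and C7 are joined by the ring's double bond. Walk round the ring and you meet C2, C6, C7, C3, C5, and then C2 again.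

And on the right? Two molecules: the diene `C=C(C(=C)C(F)(F)F)c1ccccc1OC` and carbon monoxide, `[C-]#[O+]`.

Which bonds stay in place and still change? C6-C7 rises to a double bond, and so does C3-C5; both are single in the ketone. C7-C3 drops to a single bond. C2-O8 goes from the double bond of the ketone to the triple bond drawn in carbon monoxide. So the four carbons C5, C3, C7 and C6 stay linked as a chain, and that chain is the diene, with C5 and C6 as its methylene ends. C2 and O8 leave as one molecule.

What sits on these atoms? C3 bears a benzene ring, and that ring has a methoxy group on the carbon next to its point of attachment. C7 bears the trifluoromethyl group. C5 and C6 each carry two hydrogens, and C2 carries none. The same groups stand on C3 and C7 in the diene, now its two inner carbons.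

Now compare the two bonds that break. C5 is bonded to C3, the carbon with the benzene ring, and C6 is bonded to C7, the carbon with the trifluoromethyl group. So C5-C2 and C6-C2 have different neighbours as drawn.

Where, on the path between these two ends, does the saddle point lie?

Counted from the minimum at the reactant end of the path, the energies are electronic, at B3LYP-D3(BJ)/def2-SVP in the gas phase; how far a bond has come is measured by the share made of its change in Wiberg bond order from end to end of the path.

The barrier comes to 56.4 kcal/mol, the reaction energy to +29.9 kcal/mol.

At the saddle point C6-C2 measures 2.10 Å (bond order 0.42) and C5-C2 measures 2.13 Å (bond order 0.40).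

58%: so far, on the mean, the two breaking bonds have come at the saddle point; over 333 steps of the class, computed alike, the median is 58%, and the middle eight tenths run from 56% to 60%: this step lies inside that span.

Of these steps the half with a reaction energy of +28.4 kcal/mol or under has its saddle points at a median of 57%, the other half at 58%: within a point of each other: in this class the two halves do not part; this step is of the more uphill half.

Beside two other classes computed alike, from the most downhill on, each with its median reaction energy and the median of how far the bonds have come at its saddle points: a diimide reduction of an alkene, 222 steps: -71.4 kcal/mol, 21%; a loss of carbon dioxide from a beta-lactone ([2+2] cycloreversion to an alkene), 142 steps: -14.7 kcal/mol, 59%; this step's class, 333 steps: +28.4 kcal/mol, 58%.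

In this step's class the bonds have come within 2 points of the class's median in eight of ten or more of the steps: so much to allow for on a next step of the class. B3LYP-D3(BJ)/def2-SVP puts this step's reaction energy too high: on the same geometries ωB97M-V/def2-TZVP gives +25.2 kcal/mol. At ωB97M-V/def2-TZVP the median reaction energy for this step's class would be about +24 kcal/mol in place of +28.4 kcal/mol.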